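In `CCC[C:9](=[O:5])[C:4]1=[C:3]([CH3:7])CCCC1>>CCC/[C:9]([OH:5])=[C:4]1\CCCC[C:3]1=[CH2:7]`, the bond H7-O5 has to be made and the bond H7-C7 has to be broken. The step drawn here, read from left to right, is a [1,5] sigmatropic shift of hydrogen from a methyl group, cis to the carbonyl group, to the oxygen of an enone or enal, giving a dienol.

The reactant `CCC[C:9](=[O:5])[C:4]1=[C:3]([CH3:7])CCCC1` is a ketone built on a six-membered carbon ring. The ring holds one double bond, C3-C4, and four methylene groups make up the rest of it. C4 carries the acyl group, joined through C4-C9, and has no hydrogen of its own. C3 carries the methyl carbon C7 and has no hydrogen either. C9 is the carbonyl carbon: it bears the double bond to O5 and a straight propyl chain. H7 is one of the three hydrogens on C7. O5 bears no hydrogen in the reactant and is bonded to C9 alone.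

In the product `[CH2:7]=[C:3]1CCCC/[C:4]1=[C:9](/[OH:5])CCC`, O5 bears the former H7 as a hydroxyl group, and C7 is a methylene end with two hydrogens. C7-C3 rises to a double bond and C3-C4 drops to a single bond. C4-C9 rises to a double bond and C9-O5 drops to a single bond. Each of the two new double bonds has one atom in the ring and one outside it, and C9 now bears the hydroxyl oxygen.

B3LYP-D3(BJ)/def2-SVP for energies, geometries and harmonic frequencies alike, an ideal gas at 298.15 K and 1 atm; in this class one molecule passes through the saddle point, and barriers count from the reactant at its lowest located minimum. The Gibbs free energy of activation is the electronic barrier plus the changes in zero-point energy and thermal enthalpy, plus the entropy term, which is minus the temperature times the change in entropy. On this step a correction of -1.9 kcal/mol links the electronic barrier, 31.2 kcal/mol, to the barrier in free energy, 29.3 kcal/mol. In the 225 steps counted for this class the median correction is -1.6 kcal/mol, four in five from -2.0 kcal/mol to -1.2 kcal/mol; this step's correction lies inside that range. The rule to carry over: electronic barrier less 1.6 kcal/mol gives the barrier in free energy, within 0.4 kcal/mol for at least four in five counted steps. Checked on this step itself: 29.6 kcal/mol from the rule, 29.3 kcal/mol from the calculation, a distance of 0.3 kcal/mol, inside the margin.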